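Look first at what sits on the reacting atoms in `Cl[C:6]([CH:7]=[CH2:8])=[CH2:4].c1cncc(C[CH:2]=[O:1])c1>>Cl[C:6]1=[CH:7][CH2:8][O:1][C@H:2](Cc2cccnc2)[CH2:4]1`. Chlorine stands on C6, and C6 is bonded to the methylene end C4 and to C7; the other substituents on C7 and on the methylene end C8 are hydrogens. In the other molecule the aldehyde carbon C2, double-bonded to O1, holds one hydrogen and a methylene group that links it to a pyridine ring. The step drawn here, read from left to right, is a hetero-Diels-Alder reaction of a diene with a heterodienophile.

What has to change? Two bonds form, C4-C2 and C8-O1, and the product as drawn holds a six-membered ring with O1 in it. C2-O1 drops to a single bond. C4-C6 drops to a single bond, and so does C7-C8. C6-C7 rises to a double bond, and the chlorine stays on C6.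

Before any barrier can be taken at its word, a sceptic has to ask where the structures came from. The saddle point and the minima on both sides were optimised at B3LYP-D3(BJ)/def2-SVP, and every other level here is a single point on those geometries. At the saddle point the reacting atoms form a ring of six atoms, and the shape is endo. Two questions stay open. How high is the barrier, and how far does its number differ from level to level?

The setting, unless another is named: electronic energy, B3LYP-D3(BJ)/def2-SVP, the gas phase, with a barrier measured from the separated molecules. The starting figure for this step is a 17.4 kcal/mol barrier at B3LYP-D3(BJ)/def2-SVP in the gas phase, in electronic energy, above the separated molecules. What do the other levels give? The first single point yields a 19.7 kcal/mol barrier at M06-2X/6-31G(d)//B3LYP-D3(BJ)/def2-SVP in the gas phase, in electronic energy, above the separated molecules. The second returns a 22.3 kcal/mol barrier at M06-2X/6-311+G(d,p)//B3LYP-D3(BJ)/def2-SVP in the gas phase, in electronic energy, above the separated molecules. The third comes to a 15.4 kcal/mol barrier at PBE0-D3(BJ)/def2-SVP//B3LYP-D3(BJ)/def2-SVP in the gas phase, in electronic energy, above the separated molecules.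

Now the reaction energies, since a sceptic wants both ends of the path examined as well. What separates the two sides of the step? The geometry's own level supplies a -30.0 kcal/mol reaction energy at B3LYP-D3(BJ)/def2-SVP in the gas phase, in electronic energy, between the separate, relaxed molecules of the two sides. The first single point yields a -36.3 kcal/mol reaction energy at M06-2X/6-31G(d)//B3LYP-D3(BJ)/def2-SVP in the gas phase, in electronic energy, between the separate, relaxed molecules of the two sides. The second returns a -31.1 kcal/mol reaction energy at M06-2X/6-311+G(d,p)//B3LYP-D3(BJ)/def2-SVP in the gas phase, in electronic energy, between the separate, relaxed molecules of the two sides. The third comes to a -38.6 kcal/mol reaction energy at PBE0-D3(BJ)/def2-SVP//B3LYP-D3(BJ)/def2-SVP in the gas phase, in electronic energy, between the separate, relaxed molecules of the two sides.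

That leaves the barrier once more, and the question of how large each gap is, level by level, in the same order. Starting with the first single point, set against B3LYP-D3(BJ)/def2-SVP, M06-2X/6-31G(d)//B3LYP-D3(BJ)/def2-SVP raises the barrier, counted from the separated molecules, by 2.3 kcal/mol; both barriers are in electronic energy in the gas phase. For the second, set against B3LYP-D3(BJ)/def2-SVP, M06-2X/6-311+G(d,p)//B3LYP-D3(BJ)/def2-SVP raises the barrier, counted from the separated molecules, by 4.9 kcal/mol; both barriers are in electronic energy in the gas phase. For the third, set against B3LYP-D3(BJ)/def2-SVP, PBE0-D3(BJ)/def2-SVP//B3LYP-D3(BJ)/def2-SVP lowers the barrier, counted from the separated molecules, by 2.0 kcal/mol; both barriers are in electronic energy in the gas phase.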